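Which groups sit on the reacting atoms, and what must change between them? The reaction as drawn has to answer that first: `CC[C:8]1=[CH:5][CH:7]=[CH:4]C1.FC(F)C[CH:6]=[O:3]>>CC[C@@:8]12C[C@@H:4]([CH:7]=[CH:5]1)[O:3][C@@H:6]2CC(F)F`. On the left stands a five-membered ring with two carbon-carbon double bonds. C8 carries an ethyl group, and C5, C7 and C4 each carry one hydrogen. The aldehyde carbon C6 carries a difluoroethyl chain and is double-bonded to O3. As drawn, from left to right, this step is a hetero-Diels-Alder reaction of a diene with a heterodienophile.

What must happen can be read from the two sides of the arrow. Two bonds form, C8-C6 and C4-O3. C8-C5 and C7-C4 drop to single bonds, C5-C7 rises to a double bond, and C6-O3 drops to a single bond.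

What could be said before any calculation? The forecaster reasoned that an aldehyde is a poor dienophile without a catalyst. It thought the difluoroethyl chain should help the barrier somewhat, and it expected the lack of acid activation to weigh against the step all the same. For the energy returned, the forecaster reasoned that a carbonyl pi bond is stronger than an alkene pi bond, so the step should give back less than an all-carbon analogue would. It thought the bicyclic ring and the quaternary C8 should eat further into the gain. It expected the new carbon-oxygen sigma bond to compensate only in part, and it still expected a step that runs downhill.

How high is the saddle point, then, and above what? Here the level is ωB97M-V/def2-TZVP//B3LYP-D3(BJ)/def2-SVP in the gas phase, energies are told in electronic energy and a barrier is measured from the separated molecules, save where something else is named. The transition state computed for this step is the exo one; the endo one lies lower in energy. The calculation arrives at a barrier that comes to 20.0 kcal/mol in electronic energy above the separated molecules at ωB97M-V/def2-TZVP//B3LYP-D3(BJ)/def2-SVP in the gas phase. On the height of this climb, the blind forecast of 27.0 kcal/mol for the barrier in electronic energy above the separated molecules at ωB97M-V/def2-TZVP//B3LYP-D3(BJ)/def2-SVP in the gas phase came out 7.0 kcal/mol too high.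

Where else could the count begin? A second count yields a barrier that comes to 25.1 kcal/mol in electronic energy above the complex of the two partners at ωB97M-V/def2-TZVP//B3LYP-D3(BJ)/def2-SVP in the gas phase. How far apart do the two zeros lie? Counted from the complex of the two partners the barrier in electronic energy at B3LYP-D3(BJ)/def2-SVP in the gas phase is 7.0 kcal/mol higher than counted from the separated molecules. Keep basis-set superposition in mind: with a double-zeta basis, partners that sit close use each other's basis functions, so the complex and the saddle point both come out a few kcal/mol too low relative to the separated molecules.

What happens when the geometries stay put and only the method changes? The barrier in electronic energy above the separated molecules in the gas phase, always with the saddle point and the minima on both sides as optimised at B3LYP-D3(BJ)/def2-SVP, comes to 16.7 kcal/mol at B3LYP-D3(BJ)/def2-SVP, 20.9 kcal/mol at M06-2X/def2-TZVP, 16.5 kcal/mol at PBE0-D3(BJ)/def2-TZVP, 19.2 kcal/mol at ωB97X-D/def2-SVP and 20.0 kcal/mol at ωB97M-V/def2-TZVP. How far does each method move the number? With B3LYP-D3(BJ)/def2-SVP as the reference, M06-2X/def2-TZVP//B3LYP-D3(BJ)/def2-SVP gives a barrier, counted from the separated molecules, that is 4.2 kcal/mol higher, in electronic energy in the gas phase. Next, with B3LYP-D3(BJ)/def2-SVP as the reference, ωB97X-D/def2-SVP//B3LYP-D3(BJ)/def2-SVP gives a barrier, counted from the separated molecules, that is 2.5 kcal/mol higher, in electronic energy in the gas phase. Lastly, with B3LYP-D3(BJ)/def2-SVP as the reference, PBE0-D3(BJ)/def2-TZVP//B3LYP-D3(BJ)/def2-SVP moves the barrier, counted from the separated molecules, by no more than 0.2 kcal/mol, in electronic energy in the gas phase: the two values count as about the same.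

One question remains: what does the step return once it is over? The two sides differ by a -13.9 kcal/mol reaction energy in electronic energy between the separate, relaxed molecules of the two sides at ωB97M-V/def2-TZVP//B3LYP-D3(BJ)/def2-SVP in the gas phase. The blind forecast of -13.0 kcal/mol for the reaction energy in electronic energy between the separate, relaxed molecules of the two sides at ωB97M-V/def2-TZVP//B3LYP-D3(BJ)/def2-SVP in the gas phase came out 0.9 kcal/mol too high, which counts as a hit. The path has a -8.8 kcal/mol reaction energy in electronic energy between the minima at the two ends of the path at ωB97M-V/def2-TZVP//B3LYP-D3(BJ)/def2-SVP in the gas phase. The geometry's own method gives a -4.0 kcal/mol reaction energy in electronic energy between the minima at the two ends of the path at B3LYP-D3(BJ)/def2-SVP in the gas phase.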